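The step as drawn runs `C[Si](C)(C)Oc1cc[c:3](-[c:1]2[n:2][o:8][c:6](=O)[o:9]2)cn1>>C[Si](C)(C)Oc1cc[c:3]([N:2]=[C:1]=[O:9])cn1.O=[C:6]=[O:8]`. On the left, C3 is a carbon of a pyridine ring, and it carries the dioxazolone through C1. The two ring neighbours of C3 are carbons that each bear a hydrogen: one stands next to the ring nitrogen, the other next to a further ring carbon with a hydrogen. Across the ring from C3, in the para position, a trimethylsilyloxy group sits on the carbon bonded to the ring nitrogen: an oxygen joined to that ring carbon and to a silicon with three methyl groups. That group stands on no reacting atom, and it is the same on both sides of the arrow.

The dioxazolone is a five-membered ring of one nitrogen, two oxygens and two carbons. Read round it, the atoms are C1, N2, O8, C6 and O9. C1 bears the pyridine ring and no hydrogen, with a double bond to N2 and a single bond to O9. C6 is a carbonyl carbon, with a double bond to an oxygen outside the ring and single bonds to O8 and O9.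

The step drawn here, read from left to right, is a loss of carbon dioxide from a dioxazolone to an isocyanate (the Lossen type).

Now the bonds, atom by atom. C3-N2 forms. C3-C1 breaks, so the pyridine ring leaves carbon C1 and ends up on nitrogen N2. N2-O8 breaks and C6-O9 breaks, so the five-membered ring is opened in two places. That makes one bond formed and three broken among the single bonds of the drawing. C1-O9 rises to a double bond, and O8-C6 rises to a double bond. C1 keeps N2 and O9 and becomes the carbon of the isocyanate group in `C[Si](C)(C)Oc1cc[c:3]([N:2]=[C:1]=[O:9])cn1`. C6 keeps O8 and its carbonyl oxygen and leaves as `O=C=O`. In the product the pyridine ring still has its silyloxy group across from C3, and C3 now bears nitrogen in place of carbon. The ring nitrogen and the two ring carbons beside C3 have no bond on the list of changes.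

Energies are electronic, at B3LYP-D3(BJ)/def2-SVP in the gas phase, counted from the minimum at the reactant end of the path; how far a bond has come means the share made of its change in Wiberg bond order between the path's two ends. The barrier comes to 40.8 kcal/mol, the reaction energy to -44.7 kcal/mol. At the saddle point C3-N2 measures 2.13 Å (bond order 0.19), C3-C1 measures 1.51 Å (bond order 0.87), N2-O8 measures 1.95 Å (bond order 0.34) and C6-O9 measures 2.06 Å (bond order 0.24). At the saddle point the four forming and breaking bonds have come 44% of their way on the mean; its class, 65 steps computed alike, has a median of 45%, with eight of ten from 44% to 46%: this step lies at the lower edge of that span, within a point of its end. Up to a reaction energy of -46.0 kcal/mol, their median, these steps make up the more downhill half, with saddle points at a median of 45%; the other half at 46%: within a point of each other: in this class the two halves do not part; this step is of the less downhill half. Three classes, computed alike and ordered by their median reaction energies, each with that median and, behind it, the median of how far the bonds have come at its saddle points: this step's own class, 65 steps: -46.0 kcal/mol, 45%; 434 steps of the kind a 1,3-dipolar cycloaddition of an azide to an alkene: -21.0 kcal/mol, 35%; 32 steps of the kind a [2+2] cycloreversion of a cyclobutanone to a ketene and an alkene: +22.7 kcal/mol, 52%. In this step's class the bonds have come within one point of the class's median in eight of ten or more of the steps: so much to allow for on a next step of the class.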